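`C/[N:3]=[C:6](\O)[O:4][NH:5][CH3:7]`

Question: how does the methyl group C7 pass from N5 to N3 in `C/[N:3]=[C:6](\O)[O:4][NH:5][CH3:7]`, where does the transition state lie, and how high is the barrier?

Start with the structure as drawn. N3 carries a methyl group and is doubly bonded to C6. C6 bears a hydroxyl group and is singly bonded to O4. O4 is bonded to N5, and N5 carries one hydrogen and the methyl carbon C7. In the product `C[N:3](/[C:6](O)=[O+:4]\[NH-:5])[CH3:7]` N3 carries two methyl groups, N5 keeps only its hydrogen and a formal negative charge, and O4 has a formal positive charge. One bond forms, C7-N3. One bond breaks, C7-N5. In the drawing C6-N3 drops to a single bond and C6-O4 rises to a double bond. The reacting atoms N3, C6, O4, N5 and C7 form a ring of five atoms at the transition state.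

What would one expect from the structures alone? The forecaster reasoned that a methyl group should prefer to have the incoming and the departing atom on opposite sides. It reasoned that the ring of five would force a bent arrangement at C7, and that this would be costly. The forecaster judged the lone pair on N3 to be a middling nucleophile, and it thought an anionic nitrogen would leave poorly. The forecaster pictured the charge-separated product as high in energy, so it expected a transition state lying late on the path. The forecaster argued that no intermediate could exist between the two nitrogens, so it expected one stage with both bonds changing together. From all these points the forecaster expected a very high barrier.

Now follow the path. Two conventions come in here: barriers are counted from the minimum at the reactant end of the path; unless something else is named they are given in electronic energy, in the gas phase, at B3LYP-D3(BJ)/def2-SVP, and bond orders are Wiberg bond orders in the IAO basis.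

Look at the methyl carbon between its two nitrogens on the way up: 25% into the stretch of the path in which the bonds change, the electronic energy at B3LYP-D3(BJ)/def2-SVP in the gas phase stands at 59.6 kcal/mol above the minimum at the reactant end of the path; C7-N3 is 2.27 Å long (bond order 0.11), C7-N5 is 1.91 Å long (0.85).

Next comes the position of the top of the path. The transition state lies at 63% of the stretch of the path in which the bonds change. On that position, the blind forecast that the transition state would be late does not hold: judged by how far the bond changes have come, the transition state is central.

The height of this top is the next question. The calculation gives a 79.7 kcal/mol barrier in electronic energy above the minimum at the reactant end of the path at B3LYP-D3(BJ)/def2-SVP in the gas phase. A single-point energy on the same geometry yields an 83.1 kcal/mol barrier in electronic energy above the minimum at the reactant end of the path at ωB97M-V/def2-TZVP//B3LYP-D3(BJ)/def2-SVP in the gas phase. Set against these values, the blind forecast of 50.0 kcal/mol for the barrier in electronic energy above the minimum at the reactant end of the path at B3LYP-D3(BJ)/def2-SVP in the gas phase was 29.7 kcal/mol too low.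

What of the sequence of the two bonds at C7? C7-N5 reaches half of its change at 57% of the stretch of the path in which the bonds change, and C7-N3 reaches half of its change at 63% of that stretch. As for the sequence, the blind forecast that the two bonds would change together along the path has the numbers leaning against it: they put the breaking of C7-N5 ahead, though not by enough on every measure for a firm call.

The number of stages is settled too. The forecast that the path would run in one stage holds: the path has a single stage.

Finally, look at C7 and the two nitrogens close to the product end: 96% into the stretch of the path in which the bonds change, the electronic energy at B3LYP-D3(BJ)/def2-SVP in the gas phase stands at 64.0 kcal/mol above the minimum at the reactant end of the path; C7-N3 is 1.62 Å long (bond order 0.88), C7-N5 is 2.43 Å long (0.09).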